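The forecaster had before it only the two drawn structures, the list of bonds that change, and the method to be used; no energy, no distance and no bond order of the calculation was available to it. The reactant `C[c:9]1[cH:1][c:6]([OH:3])[n:5][nH:8]1` is a five-membered ring in which O3 sits as a hydroxyl group on C6, N5 is the ring nitrogen without hydrogen, and N8 is the ring nitrogen that carries one. In the open-chain product `C[C:9]([CH:1]=[C:6]=[N:5][OH:3])=[NH:8]` the hydroxyl group stands on N5. As drawn, O3-N5 forms, C6-O3 breaks, and N5-N8 breaks.

The forecaster reasoned that the ring would have to give up its cyclic stabilization. It thought that the carbon-oxygen bond to a ring carbon would be costly to break, and that the new oxygen-nitrogen bond would be too weak to pay this back. The forecaster judged that the methyl group on C9 would be a spectator, and that the hydroxyl hydrogen would stay on O3 and give no help. The product was expected to lie high above the reactant. From this the forecaster concluded that the barrier would be very high and that the transition state would lie toward the product side. It expected C6-O3 to be clearly stretched there, and it expected N5-N8 to be stretched somewhat further as the ring unzipped.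

The calculation locates a saddle point whose reacting atoms form a ring of six, with a single imaginary frequency of 452i cm-1. The geometry there shows O3-N5 at 1.60 Å and C6-O3 at 1.66 Å and N5-N8 at 3.37 Å at the transition state. For reference, the starting ring has C6-O3 at 1.35 Å at the reactant end of the path and N5-N8 at 1.35 Å. In what follows, charges are IAO charges and bond orders are Wiberg bond orders in the IAO basis. On the two breaking bonds, the bond order of C6-O3 at the transition state, 0.56, is larger than that of N5-N8, 0.04. As for the course of the reaction, the path runs in two stages through a single transition state, with no minimum between them, and along the path N5-N8 changes before C6-O3. The motion at the saddle point is told by the imaginary mode: of the stretching of the three forming and breaking bonds in the imaginary mode, C6-O3 makes up 91%. Over the whole set, on average the three forming and breaking bonds stand at 76% of their change in bond order at the transition state.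

For the energies, energies are given in electronic energy at B3LYP-D3(BJ)/def2-SVP in the gas phase, unless something else is named, and a barrier is counted from the minimum at the reactant end of the path. The calculation gives a 114.7 kcal/mol barrier in electronic energy above the minimum at the reactant end of the path at B3LYP-D3(BJ)/def2-SVP in the gas phase. The open-chain product comes with a reaction energy of 68.3 kcal/mol in electronic energy between the minima at the two ends of the path at B3LYP-D3(BJ)/def2-SVP in the gas phase.

The guesses can now be taken one at a time. On the height of the climb, the blind forecast of 92.0 kcal/mol for the barrier in electronic energy above the minimum at the reactant end of the path at B3LYP-D3(BJ)/def2-SVP in the gas phase came out 22.7 kcal/mol too low. On the carbon-oxygen distance, the blind forecast of 1.95 Å for C6-O3 at the transition state came out 0.29 Å too long. On the opening of the ring, the forecast of 2.05 Å for N5-N8 came out 1.32 Å too short. On the place of the saddle point along the path, the blind forecast that the transition state would be late holds: this is a late transition state.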